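What can be read off the drawings before any energy is known? The phenyl member is `C[Se@@:3]([CH2:7][C:8](c1ccccc1)=[CH2:6])=[O:9]` and the tert-butoxy member is `CC(C)(C)O[C:8](=[CH2:6])[CH2:7][Se@@:3](C)=[O:9]`. In both, Se3 carries a methyl group and O9 and is bonded to C7, while C8 links C7 to the methylene end C6. The one change is the group on C8, phenyl in one member and tert-butoxy in the other. That group sits on the central carbon of the allyl unit, next to both C6 and C7, and C8 itself carries neither the bond that forms nor the one that breaks. The step is drawn as `C[Se@@:3]([CH2:7][C:8](c1ccccc1)=[CH2:6])=[O:9]>>C[Se:3][O:9][CH2:6][C:8](c1ccccc1)=[CH2:7]`, and the tert-butoxy member has the same labels in `CC(C)(C)O[C:8](=[CH2:6])[CH2:7][Se@@:3](C)=[O:9]>>CC(C)(C)O[C:8]([CH2:6][O:9][Se:3]C)=[CH2:7]`. C6-O9 forms, C7-Se3 breaks, C8-C7 rises to a double bond, and C6-C8 and Se3-O9 each drop to a single bond. At the transition state the reacting atoms form a ring of five atoms.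

Before any number, what would one expect? The forecaster reasoned that both barriers should lie close, with C8 the one allyl position where a group could interact only weakly with the frontier orbital. The forecaster expected the tert-butoxy group to push electron density onto C6 and make that carbon less inviting to the approaching oxygen. The phenyl group was thought to polarise the alkene so that C6 would accept electron density more readily. The forecaster concluded that the phenyl member should have the lower barrier, and it guessed a size for the gap.

Barriers are counted from the reactant at its lowest located minimum; unless something else is named they are given in electronic energy, in the gas phase, at ωB97M-V/def2-TZVP//B3LYP-D3(BJ)/def2-SVP. The blind forecast that the phenyl member would have the lower barrier holds: the barrier in electronic energy above the reactant at its lowest located minimum at ωB97M-V/def2-TZVP//B3LYP-D3(BJ)/def2-SVP in the gas phase for the phenyl member, 17.6 kcal/mol, is lower than that for the tert-butoxy member, 23.6 kcal/mol. On the size of the gap, the blind forecast of 1.5 kcal/mol for the gap by which the phenyl member would lie below the other, both barriers taken in electronic energy above the reactant at its lowest located minimum at ωB97M-V/def2-TZVP//B3LYP-D3(BJ)/def2-SVP in the gas phase, came out 4.5 kcal/mol too small.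

What does the exchange on C8 do to the barrier? The barrier in electronic energy above the reactant at its lowest located minimum at ωB97M-V/def2-TZVP//B3LYP-D3(BJ)/def2-SVP in the gas phase of the phenyl member lies 6.0 kcal/mol below that of the tert-butoxy member.

How the two transition states are built has to be asked next, and the terms need fixing. The charges are IAO charges and the bond orders are of Wiberg's kind, in the IAO basis, at B3LYP-D3(BJ)/def2-SVP. Take the bond that closes at C6, beside the carbon that bears the group: how long is C6-O9 at each saddle point? C6-O9 at the transition state of the phenyl member, 2.11 Å, is shorter than that bond at the transition state of the tert-butoxy member, 2.16 Å. What of the bond that breaks, C7-Se3? C7-Se3 at the transition state of the phenyl member, 2.47 Å, is shorter than that bond at the transition state of the tert-butoxy member, 2.56 Å. Can the two bonds be ranked inside the tert-butoxy member? At the transition state of the tert-butoxy member, C7-Se3 is further along than C6-O9. And where does each transition state stand on the path? The transition state of the phenyl member is early, and the transition state of the tert-butoxy member is central.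

Which charges need attention at these points? The two members are about the same in the charge on C7 and the charge on O9, all at the transition state. On C6 and Se3 the members part: the charge on C6 at the transition state of the tert-butoxy member, -0.21 e, is more negative than that at the transition state of the phenyl member, -0.17 e, and the charge on Se3 at the transition state of the phenyl member, 0.77 e, is more positive than that at the transition state of the tert-butoxy member, 0.73 e. Where does the step end? The reaction energy in electronic energy between the separate, relaxed molecules of the two sides at ωB97M-V/def2-TZVP//B3LYP-D3(BJ)/def2-SVP in the gas phase for the tert-butoxy member, -12.8 kcal/mol, is higher than that for the phenyl member, -13.9 kcal/mol.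

Does the C7-Se3 distance at the transition state go along with the barrier in this pair?

In this pair the lower barrier in electronic energy above the reactant at its lowest located minimum at ωB97M-V/def2-TZVP//B3LYP-D3(BJ)/def2-SVP in the gas phase goes with the shorter C7-Se3 distance at the transition state.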